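Study notes, one ring opening, starting with what hangs on the reacting atoms in `CC(=O)c1ccc([N:2]2[CH2:5][C:8]2(C#N)C#N)cc1>>CC(=O)c1ccc([N+:2](=[CH2:5])[C-:8](C#N)C#N)cc1`. N2 carries an aryl group: a benzene ring joined to N2 through one ring carbon, with an acetyl group at the position para to N2. C8 carries two cyano groups, both on that one carbon, and has no hydrogen on it. C5 is a plain methylene, with two hydrogens and no other substituent. The reactant has a three-membered ring of one nitrogen and two carbons, and the benzene ring is the only other ring in the molecule. Every atom in the reactant is formally neutral, so the drawing has no charges to keep track of at this end.

Now the change. C8-C5 breaks, and the small ring is open: the three atoms form a chain, with N2 in the middle and C5 and C8 at its ends. No new pair of atoms gets joined anywhere in the molecule. N2-C5 rises to a double bond, and C5 becomes a methylene end on N2. N2 now bears a formal positive charge, and C8 bears a formal negative charge.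

Of this reaction's class 49 reactions are computed by us and summarised on a card (the numbers of one class's reactions, counted together); each is, as drawn, a ring opening of an aziridine to an azomethine ylide; without exception they start from an aziridine-2,2-dicarbonitrile with an aryl or hetaryl group on nitrogen. The setting: electronic energy, ωB97M-V/def2-TZVP//B3LYP-D3(BJ)/def2-SVP, the gas phase; a barrier is measured from the minimum at the reactant end of the path. Eight of ten barriers of the card lie between 32.1 kcal/mol and 33.5 kcal/mol; the median is 32.6 kcal/mol. On its own members, one left out at a time, the card's estimate errs by 0.6 kcal/mol on the mean and stays within two kcal/mol for 98% of them. Estimated from the other members alone, this reaction's barrier is 32.6 kcal/mol. The calculation on this reaction itself puts the barrier at 32.9 kcal/mol. This reaction's barrier falls inside the span of eight of ten of the card's barriers. At 0.3 kcal/mol too low, the estimate's miss is smaller than the card's mean error of 0.6 kcal/mol. At the saddle point, the card has C8-C5 between 2.00 Å and 2.02 Å in eight of ten reactions and estimates 2.01 Å; calculated: 2.02 Å.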